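`C[c:8]1[c:4](O)[cH:6][nH][c:9]1O`

Each reacting carbon of this pyrrole carries one substituent: C9 bears a hydroxyl group, C8 a methyl group, C4 a second hydroxyl group and C6 a hydrogen: `C[c:8]1[c:4](O)[cH:6][nH][c:9]1O>>C[C:8]1=[C:4](O)[CH:6]2N[C:9]12O`. In this step, as in every member of its class, a carbon-carbon bond forms, an aromatic carbon-carbon bond becomes a double bond, two aromatic carbon-carbon bonds become single bonds and two aromatic carbon-nitrogen bonds become single bonds; the members are steps that start from one molecule, all from two public data sets and recomputed here. For the class it counts which bonds change and which of them share an atom, nothing else in the molecule; no member has more than 9 non-hydrogen atoms. The reactant is a five-membered ring of four carbons and one nitrogen, and that nitrogen carries a hydrogen. C9 is bonded to C8, C8 to C4 and C4 to C6, and the nitrogen closes the ring between C6 and C9. These two carbons flank the nitrogen and share no bond in the reactant. Reactant and product hold the same atoms, and neither drawing has a formal charge. In this step C9-C6 forms as a new bond across the ring. C9-C8 drops to a single bond, C4-C8 rises to a double bond, and C4-C6 drops to a single bond. The product `C[C:8]1=[C:4](O)[CH:6]2N[C:9]12O` is bicyclic, with two fused rings sharing the new bond: a three-membered ring of C6, C9 and the nitrogen, and a four-membered ring of C4, C6, C9 and C8. C6 is now a ring-fusion carbon with its hydrogen, and C9 a ring-fusion carbon with its hydroxyl group. The new double bond has the hydroxyl group on C4 at one end and the methyl group on C8 at the other. Counted from the minimum at the reactant end of the path: electronic energies, gas phase, geometries from B3LYP-D3(BJ)/def2-SVP throughout. 85.0 kcal/mol at B3LYP-D3(BJ)/def2-SVP, 81.1 kcal/mol at ωB97M-V/def2-TZVP: this step's barrier moves by -3.9 kcal/mol between the two. In its class, 60 steps computed alike, the same change comes to -2.7 kcal/mol in the median and to between -3.5 kcal/mol and -1.8 kcal/mol in eight of ten: this step lies under the lower end of that span. An estimate for a next step of the class computed alike: its barrier at B3LYP-D3(BJ)/def2-SVP and the class's median on top, 0.9 kcal/mol either way, for the barrier at ωB97M-V/def2-TZVP; eight of ten or more of the counted steps bear that out. With nothing added this step's barriers at B3LYP-D3(BJ)/def2-SVP and at ωB97M-V/def2-TZVP lie 3.9 kcal/mol apart; once the median is added the distance is 1.2 kcal/mol (the sum: 82.3 kcal/mol): outside the allowance. This step is itself among the 60 steps counted.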